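`COc1ccc(-c2nc3sc(C)nn3c2[CH:3]=[O:1])cc1.[RuH2:4]<-1<-2(<-[P](C)(C)CC[NH:5]2CC[P]1(C)C)<-[C-]#[O+]`

Next to the metal sit H4 and another, unnamed hydride on Ru4, and the pincer nitrogen N5 carries H5. Here is the whole step: `COc1ccc(-c2nc3sc(C)nn3c2[CH:3]=[O:1])cc1.[RuH2:4]<-1<-2(<-[P](C)(C)CC[NH:5]2CC[P]1(C)C)<-[C-]#[O+]>>COc1ccc(-c2nc3sc(C)nn3c2[CH2:3][O-:1])cc1.[RuH+:4]<-1<-2(<-[NH:5](CC[P]2(C)C)CC[P]1(C)C)<-[C-]#[O+]`

In kind, the step is a hydride transfer from ruthenium to a carbonyl carbon, which gives an ion pair. At the start Ru4 bears carbon monoxide and an amine pincer with two dimethylphosphino arms. OrbMol v2 (a neural network potential) provided both energies and geometries. At the start the two molecules lie together as one complex. The partner is an aldehyde, with C3 bonded to O1, on a fused imidazole-thiadiazole ring system that carries a methyl group and a methoxyphenyl group. As the drawing has it, C3-H4 forms while Ru4-H4 breaks. In the end drawing, C3 is an alkoxide carbon with a charged O1, and Ru4 is a cation that keeps the pincer, the carbon monoxide and the unnamed hydride.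

The drawing leaves some things open. How far has H4 travelled from Ru4 to C3 at the saddle point? Is H4 fully gone from Ru4 at the end? What does H5 do meanwhile? How much does the step cost, and how easily can it run back?

Now the shapes, point by point. No bond lengths are given for the start and the end, as too few were checked. C3-H4 is 1.56 Å at the saddle, and Ru4-H4 is 1.74 Å at the saddle point. The angle Ru4-H4-C3 measures 143° at the saddle. O1-C3 is 1.25 Å at the saddle point, and Ru4-N5 is 2.18 Å in the transition structure. On the pincer side, O1···H5 measures 1.98 Å at the saddle point, and N5-H5 reads 1.03 Å at the saddle. The angle N5-H5-O1 measures 142° at the saddle point. At the end H4 still bridges to Ru4, though no bond is drawn. H5 stays on N5, and at the end it holds O1 in an ion pair, and its own move was not followed.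

Then the energies. OrbMol v2 approximates ωB97M-V/def2-TZVPD; a small network trained at that level on similar steps corrected its electronic energies. The electronic energies include no zero-point energy, and a hydrogen moves in this step. The zero is the first minimum, in gas-phase electronic energy. The forward step has a 7.1 kcal/mol barrier. Only one starting arrangement and conformer of the partners was followed. The step ends 5.9 kcal/mol above its start, which leaves 1.2 kcal/mol for the reverse step. One barrier of the step, forward or back, lies near the method's error. Just this step of the cycle was computed.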